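`Cl[C:2]#[N+:5][O-:3].C[C:4](c1ncco1)=[S:1]>>C[C@:4]1(c2ncco2)[O:3][N:5]=[C:2](Cl)[S:1]1`

`[CH:2]#[N+:5][O-:3].C[C:4](c1ncco1)=[S:1]>>C[C@@:4]1(c2ncco2)[O:3][N:5]=[CH:2][S:1]1`

The two reactions shown share their class: either one, taken from left to right as drawn, is a 1,3-dipolar cycloaddition of a nitrile oxide to a thiocarbonyl group.

The single change between the two structures is the group on C2: a chlorine atom in the chloro member, a hydrogen atom in the hydrogen member. On the left-hand side each member has two molecules: the nitrile oxide, with C2 triply bonded to N5, N5 carrying the formal positive charge and O3 the formal negative one, and a thiocarbonyl compound, with C4 doubly bonded to S1 and bearing a methyl group and an oxazole ring. On the right-hand side each member has one neutral molecule, built on a five-membered ring of S1, C2, N5, O3 and C4. Two new bonds stand there in both members: C2-S1 forms and O3-C4 forms. C2-N5 drops to a double bond, S1-C4 drops to a single bond, and no bond between two atoms is gone altogether. The changed group stands on C2 on both sides: on the left-hand side at the carbon end of the nitrile oxide, on the right-hand side on the ring carbon between N5 and S1. C2 is itself an atom whose bonds change, so the group sits directly on such an atom.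

For both members the reaction energy is taken between the separate, relaxed molecules of the two sides, right-hand side less left-hand side; what is compared throughout is the reaction energy at B3LYP-D3(BJ)/def2-SVP in the gas phase; the structures of reactants and products were optimised once, at B3LYP-D3(BJ)/def2-SVP, and their harmonic frequencies come from that level too; a difference of 1.0 kcal/mol or less is too close to call; above that, the lower reaction energy is the more negative or less positive one; the conditions behind a free energy are an ideal gas at 1 atm for each molecule, and 298.15 K; two molecules end as one in both reactions: translation and rotation are given up for vibration, a loss of entropy that the free energy counts and the electronic energy does not. In electronic energy the reaction energy of the chloro member is -43.1 kcal/mol and that of the hydrogen member -35.1 kcal/mol; the two differ by 8.0 kcal/mol, with the chloro member the lower. The reaction energies in free energy are -25.9 kcal/mol (the chloro member) and -19.6 kcal/mol (the hydrogen member), so that the chloro member lies 6.3 kcal/mol lower. The difference, the hydrogen member's reaction energy less the chloro member's, is what a formal exchange would cost or give: the hydrogen member's reaction forwards together with the chloro member's backwards. As the kind of energy changes, the chloro member's reaction energy shifts by +17.2 kcal/mol, the hydrogen member's by +15.5 kcal/mol: the difference goes from +8.0 kcal/mol to +6.3 kcal/mol, a change of 1.7 kcal/mol. In this class, where 83 pairs of 59 reactions are counted, signs aside, the median is 16.4 kcal/mol for a reaction energy's shift and 0.8 kcal/mol for a difference's change, and 1.0 kcal/mol bounds the change in eight pairs out of ten; 55 pairs can be ranked in electronic energy, and in free energy the ranking is unchanged in 53, reversed in none and lost, as too close, in 2; the pairs counted for the class include this pair. Given a further pair from this class, take the difference as it stands in electronic energy and use that value in free energy: eight pairs out of ten stay within 1.0 kcal/mol; the lower member stays the lower in 53 of 55 pairs that can be ranked; one reaction energy alone shifts by 16.4 kcal/mol in the median, at least double the 0.8 kcal/mol of a difference; the accuracy of the harmonic treatment is not what these counts test. The rule, applied to this pair, misses by 1.7 kcal/mol, outside the 1.0 kcal/mol allowed; and the chloro member keeps the lower reaction energy from electronic energy to free energy.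

How often such an estimate holds was counted on some computed cases of the class; for further cases it may hold less often.

B3LYP-D3(BJ)/def2-SVP puts the electronic reaction energies too high: on the same geometries ωB97M-V/def2-TZVP gives -52.8 kcal/mol for the chloro member and -43.5 kcal/mol for the hydrogen member.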